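Let us start with what you can read off the drawing. The reactant is `O[C:2]1=[CH:3][C:6]2(O)O[CH:4]12`, and the product is `O[c:2]1[cH:3][c:6](O)o[cH:4]1`. In the reactant two small rings share one edge, and that edge is C6-C4. On one side of it lies a four-membered carbon ring made of C2, C3, C6 and C4. On the other side lies a three-membered ring made of C6, C4 and an oxygen atom. What sits on the reacting atoms? C6 bears a hydroxyl group and the ring oxygen. C4 bears a hydrogen and the same ring oxygen. C2 bears the other hydroxyl group, and C3 carries a hydrogen.

Which bond has to go? Only one: C6-C4 breaks. With the shared edge gone, the four carbons and the oxygen make up one five-membered ring, and the double bonds are drawn anew around it.

What would you expect from the structures alone? The forecaster reasoned that nothing but this one sigma bond changes in connectivity, and that the pi electrons would simply redistribute as it opens. It therefore expected a path through one transition state, with the bonds changing in one stage. The forecaster judged the driving force to be very large, and it expected the saddle point to lie close to the reactant geometry, an early one. For the height, the forecaster thought that orbital symmetry would work against this mode of opening. It reasoned that the oxygen lone pairs at C6 should stabilise whatever deficiency develops there, and that the hydroxyl group on C2 should help at C4, though this last point is probably mistaken, since that group's donation through the C2-C3 double bond would reach C6 instead. Weighing the two, it expected a barrier of middling height.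

Now walk the path from the reactant end. Two conventions are needed for that. On energies, the level is B3LYP-D3(BJ)/def2-SVP in the gas phase and the energies are given in electronic energy, unless something else is named; a barrier is counted from the minimum at the reactant end of the path. On bonding, by bond order is meant the Wiberg bond order in the IAO basis.

Where do you look? At the shared edge, its length and its bond order. On the reactant side of the summit, 53% into the stretch of the path in which the bonds change, the electronic energy at B3LYP-D3(BJ)/def2-SVP in the gas phase stands at 16.8 kcal/mol above the minimum at the reactant end of the path; C6-C4 is 1.79 Å long (bond order 0.55). Keep your eye on the same bond as you cross to the product side: 74% into that stretch the energy stands at 16.3 kcal/mol; C6-C4 is 1.92 Å long (bond order 0.36).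

How high is the summit between them? The path itself shows a 17.1 kcal/mol barrier in electronic energy above the minimum at the reactant end of the path at B3LYP-D3(BJ)/def2-SVP in the gas phase. On the same geometries, the second method yields a 19.5 kcal/mol barrier in electronic energy above the minimum at the reactant end of the path at ωB97M-V/def2-TZVP//B3LYP-D3(BJ)/def2-SVP in the gas phase. Against the path's own height, the blind forecast of 20.0 kcal/mol for the barrier in electronic energy above the minimum at the reactant end of the path at B3LYP-D3(BJ)/def2-SVP in the gas phase lies 2.9 kcal/mol over the calculated value.

Where along the stretch does the summit stand? In the calculation, the transition state lies at 60% of the stretch of the path in which the bonds change. The blind forecast that the transition state would be early does not hold: judged by how far the bond changes have come, the transition state is central.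

That leaves the course of the bond changes. The forecast that the path would run in one stage holds: along the path the bonds change in one stage.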